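Question: for the transfer of two hydrogens from `[BH3-:1][NH3+:9]` to `[O:5]=[CH:6]C1CC1`, how high is the barrier, and how does the number differ among the levels applied to the same optimised structures?

Answer. Two bonds have to be made, H9-O5 and H1-C6, and two have to be broken, H9-N9 and B1-H1. The labelled reaction is `[BH3-:1][NH3+:9].C1CC1[CH:6]=[O:5]>>[BH2:1][NH2:9].C1CC1[CH2:6][OH:5]`. In the reactant `[BH3-:1][NH3+:9]` the boron B1 carries a formal negative charge and the nitrogen N9 a formal positive charge. H1 sits on B1 and H9 sits on N9. In the aldehyde `C1CC1[CH:6]=[O:5]` the carbonyl carbon C6 is attached to a three-membered carbon ring and is doubly bonded to O5. H1 ends on C6 and H9 ends on O5, and C6-O5 drops to a single bond. The products as drawn are `BN`, without formal charges, and the alcohol `OCC1CC1`, in which the three-membered ring is untouched. All four changes belong to the same step.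

What does this exchange of two hydrogens cost, and what does it return? A convention is needed at this point: unless something else is named, an energy here is an electronic energy at B3LYP-D3(BJ)/def2-SVP in the gas phase, and a barrier is counted from the separated molecules. The geometries of the saddle point and of the minima were found at B3LYP-D3(BJ)/def2-SVP, and for this step the search yields a barrier of 2.3 kcal/mol in electronic energy above the separated molecules at B3LYP-D3(BJ)/def2-SVP in the gas phase. Across the step the balance is a reaction energy in electronic energy between the separate, relaxed molecules of the two sides at B3LYP-D3(BJ)/def2-SVP in the gas phase that comes to -18.6 kcal/mol.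

How does the barrier read at the other levels, each a single point on those structures? Take the levels that share the name of the geometry's own method, then the two with the triple-zeta basis set. With the same basis set, going from B3LYP-D3(BJ)/def2-SVP to B3LYP/def2-SVP//B3LYP-D3(BJ)/def2-SVP, in electronic energy in the gas phase, raises the barrier, counted from the separated molecules, by 4.1 kcal/mol. The result there is a barrier of 6.3 kcal/mol in electronic energy above the separated molecules at B3LYP/def2-SVP//B3LYP-D3(BJ)/def2-SVP in the gas phase, and beside it stands a reaction energy in electronic energy between the separate, relaxed molecules of the two sides at B3LYP/def2-SVP//B3LYP-D3(BJ)/def2-SVP in the gas phase that comes to -18.7 kcal/mol. For the next basis set, going from B3LYP-D3(BJ)/def2-SVP to B3LYP/6-31G(d)//B3LYP-D3(BJ)/def2-SVP, in electronic energy in the gas phase, raises the barrier, counted from the separated molecules, by 7.1 kcal/mol (this shift includes the effect of dropping the dispersion correction). That single point has a barrier of 9.3 kcal/mol in electronic energy above the separated molecules at B3LYP/6-31G(d)//B3LYP-D3(BJ)/def2-SVP in the gas phase, with a reaction energy in electronic energy between the separate, relaxed molecules of the two sides at B3LYP/6-31G(d)//B3LYP-D3(BJ)/def2-SVP in the gas phase that comes to -16.0 kcal/mol.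

Now the two remaining levels. As for the first of them, going from B3LYP-D3(BJ)/def2-SVP to M06-2X/def2-TZVP//B3LYP-D3(BJ)/def2-SVP, in electronic energy in the gas phase, raises the barrier, counted from the separated molecules, by 3.1 kcal/mol. Its values are a barrier of 5.3 kcal/mol in electronic energy above the separated molecules at M06-2X/def2-TZVP//B3LYP-D3(BJ)/def2-SVP in the gas phase and a reaction energy in electronic energy between the separate, relaxed molecules of the two sides at M06-2X/def2-TZVP//B3LYP-D3(BJ)/def2-SVP in the gas phase that comes to -23.1 kcal/mol. As for the second, going from B3LYP-D3(BJ)/def2-SVP to ωB97X-D/def2-TZVP//B3LYP-D3(BJ)/def2-SVP, in electronic energy in the gas phase, raises the barrier, counted from the separated molecules, by 4.1 kcal/mol. This calculation comes to a barrier of 6.4 kcal/mol in electronic energy above the separated molecules at ωB97X-D/def2-TZVP//B3LYP-D3(BJ)/def2-SVP in the gas phase. What does the step return there? The answer is a reaction energy in electronic energy between the separate, relaxed molecules of the two sides at ωB97X-D/def2-TZVP//B3LYP-D3(BJ)/def2-SVP in the gas phase that comes to -21.2 kcal/mol.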